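I start with the reactant, `[CH2:4]=[CH:1][CH2:6][O:3][c:10]1[cH:5][cH:11][cH:2]c(OC(C)=O)c1`. I read the groups off the drawing. A benzene ring carries two oxygen substituents. One is an acetate ester group. The other is an allyl ether: O3 sits on ring carbon C10 and holds the methylene C6. C6 is joined to C1, and C1 is double-bonded to the terminal methylene C4. Next to C10 in the ring stands C5, which bears a hydrogen. Beyond C5 come C11 and C2, each with a hydrogen too.

Now the product, `[CH2:6]=[CH:1][CH2:4][C@@H:5]1[CH:11]=[CH:2]C(OC(C)=O)=C[C:10]1=[O:3]`. The allyl group has left the oxygen and sits on carbon. I go through the bonds. C5-C4 forms. O3-C6 breaks. C10-O3 rises to a double bond, so the ether oxygen ends as a ketone oxygen. C6-C1 rises to a double bond. C1-C4 drops to a single bond. The allyl chain is turned end for end: C4 now holds on to the ring and C6 is the free methylene end. C5 is a saturated carbon with a hydrogen and the allyl group. The ring of the product is a cyclohexadienone, and the acetate group is still in place.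

I follow the reacting atoms round: C10, O3, C6, C1, C4, C5. At the saddle point these six atoms form a ring, and the calculation finds it in a boat shape. The change at C11-C2 lies outside that ring.

The saddle point and the minima on both sides were optimised at B3LYP-D3(BJ)/def2-SVP. Every other level is a single point on those structures. What do I want to know? How high is the barrier at each level? How does the energy of the product stand against the reactant? By how much does each of the other levels differ from the geometry's own?

I need a convention before any energy: unless something else is named, an energy here is an electronic energy at B3LYP-D3(BJ)/def2-SVP in the gas phase, and a barrier is counted from the reactant at its lowest located minimum.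

Barriers come next, level after level: with the saddle point and the minima on both sides kept as optimised at B3LYP-D3(BJ)/def2-SVP, the barrier in electronic energy above the reactant at its lowest located minimum in the gas phase comes to 37.3 kcal/mol at B3LYP-D3(BJ)/def2-SVP, 35.6 kcal/mol at B3LYP-D3(BJ)/6-31G(d), 41.2 kcal/mol at PBE0-D3(BJ)/def2-SVP and 43.7 kcal/mol at ωB97M-V/def2-TZVP.

Then the two sides of the step. At the geometry's own level I get an 8.8 kcal/mol reaction energy in electronic energy between the separate, relaxed molecules of the two sides at B3LYP-D3(BJ)/def2-SVP in the gas phase. With the other basis set comes an 8.3 kcal/mol reaction energy in electronic energy between the separate, relaxed molecules of the two sides at B3LYP-D3(BJ)/6-31G(d)//B3LYP-D3(BJ)/def2-SVP in the gas phase. The next single point yields an 8.4 kcal/mol reaction energy in electronic energy between the separate, relaxed molecules of the two sides at PBE0-D3(BJ)/def2-SVP//B3LYP-D3(BJ)/def2-SVP in the gas phase. The remaining one yields an 8.1 kcal/mol reaction energy in electronic energy between the separate, relaxed molecules of the two sides at ωB97M-V/def2-TZVP//B3LYP-D3(BJ)/def2-SVP in the gas phase.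

Now the shifts of the barrier, in the same order. Going from B3LYP-D3(BJ)/def2-SVP to B3LYP-D3(BJ)/6-31G(d)//B3LYP-D3(BJ)/def2-SVP, in electronic energy in the gas phase, lowers the barrier, counted from the reactant at its lowest located minimum, by 1.7 kcal/mol. Going from B3LYP-D3(BJ)/def2-SVP to PBE0-D3(BJ)/def2-SVP//B3LYP-D3(BJ)/def2-SVP, in electronic energy in the gas phase, raises the barrier, counted from the reactant at its lowest located minimum, by 4.0 kcal/mol. Going from B3LYP-D3(BJ)/def2-SVP to ωB97M-V/def2-TZVP//B3LYP-D3(BJ)/def2-SVP, in electronic energy in the gas phase, raises the barrier, counted from the reactant at its lowest located minimum, by 6.4 kcal/mol.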